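I start with what is drawn: `FC(F)[CH2:9][OH:8].FC(F)[C:6](c1ccc(Br)cc1)=[O:4]>>FC(F)[CH:9]=[O:8].FC(F)[C@H:6](c1ccc(Br)cc1)[OH:4]`. C9 carries a difluoromethyl group, a hydrogen that stays, H9 and O8, and O8 carries H8. C6 carries a second difluoromethyl group and a phenyl ring with bromine at the para position, and it is double-bonded to O4.

As drawn, from left to right, this step is an uncatalysed transfer of two hydrogens from an alcohol to a carbonyl group.

I follow the atoms. H9 leaves C9 and lands on C6. H8 leaves O8 and lands on O4. So H9-C9 breaks and O8-H8 breaks, while H9-C6 forms and H8-O4 forms. C9-O8 rises to a double bond. C6-O4 drops to a single bond.

Now I pin down the structures I am working with. The saddle point and the minima on both sides are optimised at B3LYP-D3(BJ)/def2-SVP. Every other level here is a single point on those structures. Three questions are open for me. How high is the saddle point at the geometry's own level? What do the other levels give for this same saddle point? How far does each of them stand from the geometry's own level?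

I fix my terms: energies are given in electronic energy at B3LYP-D3(BJ)/def2-SVP in the gas phase and a barrier is counted from the separated molecules, unless something else is named.

I begin with the geometry's own level. The calculation finds a barrier of 23.2 kcal/mol above the separated molecules, in electronic energy at B3LYP-D3(BJ)/def2-SVP in the gas phase. Now I change one part of the name, the basis set. That single point carries a barrier of 30.8 kcal/mol above the separated molecules, in electronic energy at B3LYP-D3(BJ)/def2-TZVP//B3LYP-D3(BJ)/def2-SVP in the gas phase. Then I change the other part of the name and keep that basis set. This single point has a barrier of 27.6 kcal/mol above the separated molecules, in electronic energy at PBE0-D3(BJ)/def2-TZVP//B3LYP-D3(BJ)/def2-SVP in the gas phase.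

Next I leave the saddle point and compare the two ends of the step. What lies between the two sides, level by level? I write down a reaction energy that comes to 8.1 kcal/mol between the separate, relaxed molecules of the two sides, in electronic energy at B3LYP-D3(BJ)/def2-SVP in the gas phase. Then comes a reaction energy that comes to 8.2 kcal/mol between the separate, relaxed molecules of the two sides, in electronic energy at B3LYP-D3(BJ)/def2-TZVP//B3LYP-D3(BJ)/def2-SVP in the gas phase. The third entry is a reaction energy that comes to 7.8 kcal/mol between the separate, relaxed molecules of the two sides, in electronic energy at PBE0-D3(BJ)/def2-TZVP//B3LYP-D3(BJ)/def2-SVP in the gas phase.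

Back to the barrier. I set each single point against the geometry's own level, in the same order as before.

In electronic energy in the gas phase, the change from B3LYP-D3(BJ)/def2-SVP to B3LYP-D3(BJ)/def2-TZVP//B3LYP-D3(BJ)/def2-SVP raises the barrier, counted from the separated molecules, by 7.6 kcal/mol.

In electronic energy in the gas phase, the change from B3LYP-D3(BJ)/def2-SVP to PBE0-D3(BJ)/def2-TZVP//B3LYP-D3(BJ)/def2-SVP raises the barrier, counted from the separated molecules, by 4.4 kcal/mol.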